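Which bonds have to be made and broken in `CC[N+:3](=[CH2:2])[O-:5].CCN(C)[C:1]#[N:7]>>CCN(C)[C:1]1=[N:7][CH2:2][N:3](CC)[O:5]1`, going by the atom labels?

As drawn, from left to right, this step is a 1,3-dipolar cycloaddition of a nitrone to a cyano group.

Two bonds have to be made: C2-N7, from the methylene carbon of the nitrone to the nitrogen of the cyano group, and O5-C1, from the nitrone oxygen to the cyano carbon. As drawn, no bond has to be broken outright. Look at the left side. The nitrone has its methylene end, C2, with two hydrogens, double-bonded to N3. N3 carries an ethyl group and a formal positive charge, and O5 carries the formal negative charge. The other molecule holds the cyano group, with C1 triple-bonded to N7, and C1 carries a nitrogen with one ethyl and one methyl group. The right side is one neutral molecule with a five-membered ring. Three ring atoms, C2, N3 and O5, come from the nitrone, and two, C1 and N7, come from the cyano group. C2-N3 drops to a single bond. N7-C1 is a triple bond on the left and a double bond on the right, the one double bond of the ring. The formal charges on N3 and O5 have no counterpart in the product.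

Throughout this class two molecules become one; the geometries, the harmonic frequencies and the energies all come from one level, B3LYP-D3(BJ)/def2-SVP in the gas phase; each reaction energy is the difference between the separate, relaxed molecules of the two sides: what the product side has, less what the reactant side has. In electronic energy the reaction energy is -35.7 kcal/mol, with zero-point energy -31.9 kcal/mol: this step's correction comes to +3.8 kcal/mol. The correction is a change in zero-point energy, the energy that every vibration keeps even at absolute zero: where two molecules join, part of their translation and rotation turns into new vibrations, which add to the product side's zero-point energy. Class aside, over 22,029 computed steps in which two molecules become one, none larger than 28 non-hydrogen atoms, the correction has a median of +4.5 kcal/mol, and four in five lie between +3.4 kcal/mol and +5.6 kcal/mol; without a class to go by, the estimate is the electronic reaction energy plus 4.5 kcal/mol, give or take 1.1 kcal/mol. That count is mostly of cycloadditions, though, and a whole class of any kind can lie outside its margin. Narrowed to this class (67 counted steps) the median correction is +3.6 kcal/mol and four in five fall between +3.3 kcal/mol and +3.8 kcal/mol; this step lies at the upper end of that range. On a further step of the class the estimate of the reaction energy with zero-point energy is its electronic reaction energy plus 3.6 kcal/mol, give or take 0.3 kcal/mol (how far that range reaches from its median); both margins are on the correction between the two kinds of energy, neither on the level's own error. Here the rule by the count of molecules yields -31.2 kcal/mol and the calculation -31.9 kcal/mol: a gap of 0.7 kcal/mol, inside that rule's margin of 1.1 kcal/mol. By the class's rule the estimate is -35.7 kcal/mol plus 3.6 kcal/mol, or -32.1 kcal/mol: a gap of 0.2 kcal/mol to the computed -31.9 kcal/mol, inside that rule's margin of 0.3 kcal/mol; of the two the class's rule lands nearer.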